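Notes on this step, `CC[C:5](C)=[N+:7]=[N-:9].CCOC(=O)C[C:2]#[CH:3]>>CCOC(=O)C[C:2]1=[CH:3][C@@:5](C)(CC)[N:7]=[N:9]1`: two bonds have to be made, C5-C3 and N9-C2, and no bond breaks as drawn. C5 of the diazo compound ends up joined to C3, the alkyne carbon that carries hydrogen. The terminal nitrogen N9 ends up joined to C2, the alkyne carbon that carries the methylene of the ester side chain. Beyond those, C5-N7 drops to a single bond. C3-C2, drawn triple on the left, is drawn double on the right. C5 keeps its methyl and ethyl groups and becomes a ring carbon with four single bonds. The product ring holds five atoms, C2, C3, C5, N7 and N9, with one double bond between the two nitrogens and another between C2 and C3. The formal charges of the reactant, plus on N7 and minus on N9, are absent from the product.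

As drawn, from left to right, this step is a 1,3-dipolar cycloaddition of a diazo compound to an alkyne.

At the saddle point the reacting atoms C2, C3, C5, N7 and N9 form a ring of five atoms. The saddle point and the minima on both sides were optimised at B3LYP-D3(BJ)/def2-SVP, and every other level below is a single point on those geometries. Two things are open. How high is the barrier at the level of the optimisation? And how far does that number differ from one level to the next?

Unless the sentence names something else, read every energy as electronic energy at B3LYP-D3(BJ)/def2-SVP in the gas phase and every barrier as measured from the separated molecules. The calculation gives this step a barrier of 8.7 kcal/mol at B3LYP-D3(BJ)/def2-SVP in the gas phase, in electronic energy, above the separated molecules. Product against reactants, the step comes to a -59.6 kcal/mol reaction energy at B3LYP-D3(BJ)/def2-SVP in the gas phase, in electronic energy, between the separate, relaxed molecules of the two sides. Those two values are my reference for every shift below.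

Now the single points, on the same structures each time. Start with M06-2X/6-311+G(d,p). What does this level make of the step? Here the step carries a barrier of 11.2 kcal/mol at M06-2X/6-311+G(d,p)//B3LYP-D3(BJ)/def2-SVP in the gas phase, in electronic energy, above the separated molecules and a -60.5 kcal/mol reaction energy at M06-2X/6-311+G(d,p)//B3LYP-D3(BJ)/def2-SVP in the gas phase, in electronic energy, between the separate, relaxed molecules of the two sides. Going from B3LYP-D3(BJ)/def2-SVP to M06-2X/6-311+G(d,p)//B3LYP-D3(BJ)/def2-SVP, in electronic energy in the gas phase, raises the barrier, counted from the separated molecules, by 2.5 kcal/mol.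

Next on my list is PBE0-D3(BJ)/def2-TZVP. This single point has a barrier of 9.4 kcal/mol at PBE0-D3(BJ)/def2-TZVP//B3LYP-D3(BJ)/def2-SVP in the gas phase, in electronic energy, above the separated molecules and a -64.4 kcal/mol reaction energy at PBE0-D3(BJ)/def2-TZVP//B3LYP-D3(BJ)/def2-SVP in the gas phase, in electronic energy, between the separate, relaxed molecules of the two sides. Going from B3LYP-D3(BJ)/def2-SVP to PBE0-D3(BJ)/def2-TZVP//B3LYP-D3(BJ)/def2-SVP, in electronic energy in the gas phase, moves the barrier, counted from the separated molecules, by 0.7 kcal/mol: the two values count as about the same.

Then ωB97M-V/def2-TZVP, which carries the same basis set name as the level just before it. For this step it has a barrier of 11.4 kcal/mol at ωB97M-V/def2-TZVP//B3LYP-D3(BJ)/def2-SVP in the gas phase, in electronic energy, above the separated molecules and a -62.9 kcal/mol reaction energy at ωB97M-V/def2-TZVP//B3LYP-D3(BJ)/def2-SVP in the gas phase, in electronic energy, between the separate, relaxed molecules of the two sides. Going from B3LYP-D3(BJ)/def2-SVP to ωB97M-V/def2-TZVP//B3LYP-D3(BJ)/def2-SVP, in electronic energy in the gas phase, raises the barrier, counted from the separated molecules, by 2.7 kcal/mol.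

The remaining two levels carry one functional name and two basis sets, so I keep them as a pair: ωB97X-D/6-311+G(d,p) and ωB97X-D/def2-TZVP. What does each make of the step? The pair's opening entry has a barrier of 11.6 kcal/mol at ωB97X-D/6-311+G(d,p)//B3LYP-D3(BJ)/def2-SVP in the gas phase, in electronic energy, above the separated molecules and a -63.1 kcal/mol reaction energy at ωB97X-D/6-311+G(d,p)//B3LYP-D3(BJ)/def2-SVP in the gas phase, in electronic energy, between the separate, relaxed molecules of the two sides. Going from B3LYP-D3(BJ)/def2-SVP to ωB97X-D/6-311+G(d,p)//B3LYP-D3(BJ)/def2-SVP, in electronic energy in the gas phase, raises the barrier, counted from the separated molecules, by 2.9 kcal/mol. Its partner has a barrier of 13.3 kcal/mol at ωB97X-D/def2-TZVP//B3LYP-D3(BJ)/def2-SVP in the gas phase, in electronic energy, above the separated molecules and a -60.7 kcal/mol reaction energy at ωB97X-D/def2-TZVP//B3LYP-D3(BJ)/def2-SVP in the gas phase, in electronic energy, between the separate, relaxed molecules of the two sides. Going from B3LYP-D3(BJ)/def2-SVP to ωB97X-D/def2-TZVP//B3LYP-D3(BJ)/def2-SVP, in electronic energy in the gas phase, raises the barrier, counted from the separated molecules, by 4.6 kcal/mol.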